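How much does the barrier for this hydrogen shift depend on the level of theory?

Start with the two bonds at stake, made and broken in `C[C:4]#[N+][CH-:3]/[CH:2]=[C:9](/c1ccc([N+](=O)[O-])cc1)[CH3:7]>>C/[CH:4]=N/[CH:3]=[CH:2]\[C:9](c1ccc([N+](=O)[O-])cc1)=[CH2:7]`: H7-C4 forms and H7-C7 breaks. H7 sits on the methyl carbon C7, which is joined to C9. C9 carries the nitrophenyl ring and is double-bonded to C2. C2 is joined to C3, the carbon with the formal negative charge, and C3 is joined through the positively charged nitrogen to C4, which also carries a methyl group. So H7 has to pass from one end of that chain to the other. The chain between the two ends changes as well: C7-C9 rises to a double bond, C9-C2 drops to a single bond, C2-C3 rises to a double bond and the triple bond between the nitrogen and C4 drops to a double bond.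

As drawn, from left to right, this step is a [1,6] shift of hydrogen from a methyl group, cis to the dipole on the far carbon of the vinyl group, to the nitrile carbon of a C-vinyl nitrile ylide, giving a 2-azatriene.

The saddle point and the minima on both sides were optimised at B3LYP-D3(BJ)/def2-SVP, and every other level here is a single point on those structures. Two questions are open. How high is the barrier at each level? And how far does each value stand from the one at the level that found the structures?

The level is B3LYP-D3(BJ)/def2-SVP in the gas phase, the energies are given in electronic energy and a barrier is counted from the minimum at the reactant end of the path, unless something else is named. On its way from C7 to C4, H7 meets a barrier that comes to 10.9 kcal/mol above the minimum at the reactant end of the path, in electronic energy at B3LYP-D3(BJ)/def2-SVP in the gas phase. A single point on the same structures gives a barrier that comes to 11.7 kcal/mol above the minimum at the reactant end of the path, in electronic energy at B3LYP-D3(BJ)/def2-TZVP//B3LYP-D3(BJ)/def2-SVP in the gas phase. The next single point shows a barrier that comes to 13.3 kcal/mol above the minimum at the reactant end of the path, in electronic energy at M06-2X/def2-TZVP//B3LYP-D3(BJ)/def2-SVP in the gas phase. Another brings a barrier that comes to 9.6 kcal/mol above the minimum at the reactant end of the path, in electronic energy at PBE0-D3(BJ)/def2-TZVP//B3LYP-D3(BJ)/def2-SVP in the gas phase. The fourth single point has a barrier that comes to 11.2 kcal/mol above the minimum at the reactant end of the path, in electronic energy at ωB97X-D/6-311+G(d,p)//B3LYP-D3(BJ)/def2-SVP in the gas phase, and the fifth has a barrier that comes to 10.8 kcal/mol above the minimum at the reactant end of the path, in electronic energy at ωB97X-D/def2-SVP//B3LYP-D3(BJ)/def2-SVP in the gas phase.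

Now the two ends of the path. The step comes with a reaction energy of -15.8 kcal/mol between the minima at the two ends of the path, in electronic energy at B3LYP-D3(BJ)/def2-SVP in the gas phase. The same pair of minima shows a reaction energy of -18.0 kcal/mol between the minima at the two ends of the path, in electronic energy at B3LYP-D3(BJ)/def2-TZVP//B3LYP-D3(BJ)/def2-SVP in the gas phase, and the next single point shows a reaction energy of -21.2 kcal/mol between the minima at the two ends of the path, in electronic energy at M06-2X/def2-TZVP//B3LYP-D3(BJ)/def2-SVP in the gas phase. Then come a reaction energy of -18.0 kcal/mol between the minima at the two ends of the path, in electronic energy at PBE0-D3(BJ)/def2-TZVP//B3LYP-D3(BJ)/def2-SVP in the gas phase and a reaction energy of -22.8 kcal/mol between the minima at the two ends of the path, in electronic energy at ωB97X-D/6-311+G(d,p)//B3LYP-D3(BJ)/def2-SVP in the gas phase. The fifth single point has a reaction energy of -20.2 kcal/mol between the minima at the two ends of the path, in electronic energy at ωB97X-D/def2-SVP//B3LYP-D3(BJ)/def2-SVP in the gas phase.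

Back to the barrier and the second question, taking the single points in the same order. For the first, going from B3LYP-D3(BJ)/def2-SVP to B3LYP-D3(BJ)/def2-TZVP//B3LYP-D3(BJ)/def2-SVP, in electronic energy in the gas phase, moves the barrier, counted from the minimum at the reactant end of the path, by 0.8 kcal/mol: the two values count as about the same. For the second, going from B3LYP-D3(BJ)/def2-SVP to M06-2X/def2-TZVP//B3LYP-D3(BJ)/def2-SVP, in electronic energy in the gas phase, raises the barrier, counted from the minimum at the reactant end of the path, by 2.4 kcal/mol. For the third, going from B3LYP-D3(BJ)/def2-SVP to PBE0-D3(BJ)/def2-TZVP//B3LYP-D3(BJ)/def2-SVP, in electronic energy in the gas phase, lowers the barrier, counted from the minimum at the reactant end of the path, by 1.3 kcal/mol. For the fourth, going from B3LYP-D3(BJ)/def2-SVP to ωB97X-D/6-311+G(d,p)//B3LYP-D3(BJ)/def2-SVP, in electronic energy in the gas phase, moves the barrier, counted from the minimum at the reactant end of the path, by 0.3 kcal/mol: the two values count as about the same. And for the fifth, going from B3LYP-D3(BJ)/def2-SVP to ωB97X-D/def2-SVP//B3LYP-D3(BJ)/def2-SVP, in electronic energy in the gas phase, moves the barrier, counted from the minimum at the reactant end of the path, by 0.1 kcal/mol: the two values count as about the same.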